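What sits on the reacting atoms? The structures answer that before any energy is needed: `C=CC[N+:4](=[CH2:9])[O-:6].CN(C)/[CH:1]=[CH:5]/C#N>>C=CC[N:4]1[CH2:9][C@@H:5](C#N)[C@H:1](N(C)C)[O:6]1`. N4 carries an allyl group and a formal positive charge, and it is bonded to O6, which bears the formal negative charge, and to the methylene end C9. In the other molecule, C1 carries the dimethylamino group and C5 carries the cyano group. The step drawn here, read from left to right, is a 1,3-dipolar cycloaddition of a nitrone to an alkene. Two bonds form, C9-C5 and O6-C1, while C9-N4 and C5-C1 each drop to a single bond. As drawn, the product has a five-membered ring of N4, C9, C5, C1 and O6.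

What has to be known next is where the geometry comes from. The saddle point and the minima on both sides were optimised at B3LYP-D3(BJ)/def2-SVP in gas phase, and every other level is a single point on those geometries. The saddle point is exo, with the cyano group as reference, and its reacting atoms form a ring of five atoms. How high is the barrier, and how far does the number differ from level to level? What follows is electronic energy at B3LYP-D3(BJ)/def2-SVP in the gas phase, with each barrier counted from the separated molecules, wherever nothing else is named.

What does a change of basis set alone do? Set against B3LYP-D3(BJ)/def2-SVP, B3LYP-D3(BJ)/6-31G(d)//B3LYP-D3(BJ)/def2-SVP moves the barrier, counted from the separated molecules, by 1.0 kcal/mol: the two values count as about the same; both barriers are in electronic energy in the gas phase. And a second basis set? Set against B3LYP-D3(BJ)/def2-SVP, B3LYP-D3(BJ)/def2-TZVP//B3LYP-D3(BJ)/def2-SVP raises the barrier, counted from the separated molecules, by 4.9 kcal/mol; both barriers are in electronic energy in the gas phase. What happens if the basis set stays and the functional changes? Set against B3LYP-D3(BJ)/def2-SVP, PBE0-D3(BJ)/def2-SVP//B3LYP-D3(BJ)/def2-SVP lowers the barrier, counted from the separated molecules, by 1.3 kcal/mol; both barriers are in electronic energy in the gas phase. A further functional has to be tested in the same way. Set against B3LYP-D3(BJ)/def2-SVP, ωB97X-D/def2-SVP//B3LYP-D3(BJ)/def2-SVP raises the barrier, counted from the separated molecules, by 1.9 kcal/mol; both barriers are in electronic energy in the gas phase. And if functional and basis set both change? Set against B3LYP-D3(BJ)/def2-SVP, M06-2X/def2-TZVP//B3LYP-D3(BJ)/def2-SVP raises the barrier, counted from the separated molecules, by 6.4 kcal/mol; both barriers are in electronic energy in the gas phase.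

What, then, are the barriers themselves? The reference point is a 7.6 kcal/mol barrier above the separated molecules, in electronic energy at B3LYP-D3(BJ)/def2-SVP in the gas phase. The first single point brings a 6.6 kcal/mol barrier above the separated molecules, in electronic energy at B3LYP-D3(BJ)/6-31G(d)//B3LYP-D3(BJ)/def2-SVP in the gas phase. The second brings a 12.5 kcal/mol barrier above the separated molecules, in electronic energy at B3LYP-D3(BJ)/def2-TZVP//B3LYP-D3(BJ)/def2-SVP in the gas phase. The third comes out with a 6.3 kcal/mol barrier above the separated molecules, in electronic energy at PBE0-D3(BJ)/def2-SVP//B3LYP-D3(BJ)/def2-SVP in the gas phase. The fourth stands at a 9.5 kcal/mol barrier above the separated molecules, in electronic energy at ωB97X-D/def2-SVP//B3LYP-D3(BJ)/def2-SVP in the gas phase. The last gives a 14.0 kcal/mol barrier above the separated molecules, in electronic energy at M06-2X/def2-TZVP//B3LYP-D3(BJ)/def2-SVP in the gas phase.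

One question remains: what is the energy of the whole step, from the two reactants to the product? The reference point here is a reaction energy that comes to -21.4 kcal/mol between the separate, relaxed molecules of the two sides, in electronic energy at B3LYP-D3(BJ)/def2-SVP in the gas phase. In the same order of single points, the first brings a reaction energy that comes to -24.2 kcal/mol between the separate, relaxed molecules of the two sides, in electronic energy at B3LYP-D3(BJ)/6-31G(d)//B3LYP-D3(BJ)/def2-SVP in the gas phase. The second brings a reaction energy that comes to -14.9 kcal/mol between the separate, relaxed molecules of the two sides, in electronic energy at B3LYP-D3(BJ)/def2-TZVP//B3LYP-D3(BJ)/def2-SVP in the gas phase. The third comes out with a reaction energy that comes to -28.4 kcal/mol between the separate, relaxed molecules of the two sides, in electronic energy at PBE0-D3(BJ)/def2-SVP//B3LYP-D3(BJ)/def2-SVP in the gas phase. The fourth stands at a reaction energy that comes to -29.1 kcal/mol between the separate, relaxed molecules of the two sides, in electronic energy at ωB97X-D/def2-SVP//B3LYP-D3(BJ)/def2-SVP in the gas phase. The last gives a reaction energy that comes to -25.8 kcal/mol between the separate, relaxed molecules of the two sides, in electronic energy at M06-2X/def2-TZVP//B3LYP-D3(BJ)/def2-SVP in the gas phase.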